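`C[Si](C)(C)c1cccc(-[c:7]2[n:8][s:5][c:9](=O)[o:1]2)c1`

C7-O1 and S5-C9 are the two bonds that have to break in `C[Si](C)(C)c1cccc(-[c:7]2[n:8][s:5][c:9](=O)[o:1]2)c1>>C[Si](C)(C)c1cccc([C:7]#[N+:8][S-:5])c1.O=[C:9]=[O:1]`, and no new bond has to be made between atoms that start apart. Two bonds that remain, C7-N8 and C9-O1, change their order. As drawn, from left to right, this step is a loss of carbon dioxide from a 1,3,4-oxathiazol-2-one to a nitrile sulfide.

What is the reactant, `C[Si](C)(C)c1cccc(-[c:7]2[n:8][s:5][c:9](=O)[o:1]2)c1`, as drawn? Its core is a five-membered ring, and going round it one meets C7, N8, S5, C9 and O1, with C7-O1 closing the circuit. Each ring atom has two ring neighbours. C9 also carries a carbonyl oxygen outside the ring.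

What sits on these atoms beyond the ring? C7 bears a benzene ring, and that benzene ring carries a trimethylsilyl group meta to C7. N8 and S5 bear no substituent. O1 has C7 and C9 as its two neighbours. C9 holds three neighbours: S5, O1 and the carbonyl oxygen.

Where does the ring come apart? C7-O1 and S5-C9 are opposite each other in the circuit, with N8 between C7 and S5 on one side and nothing between C9 and O1 on the other. Cutting both leaves two fragments: a chain C7, N8, S5 and a unit of C9, O1 and the carbonyl oxygen.

What is new in the products? C9-O1 rises to a double bond, and C9 now stands between two doubly bonded oxygens in `O=C=O`. In `C[Si](C)(C)c1cccc([C:7]#[N+:8][S-:5])c1`, C7 keeps its benzene ring and is drawn with a triple bond to N8, which bears a formal positive charge, while S5 stands at the end of the chain with a formal negative charge.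

Electronic energies in the gas phase, barriers from the reactant at its lowest located minimum; both levels on geometries from B3LYP-D3(BJ)/def2-SVP. From M06-2X/def2-TZVP to ωB97M-V/def2-TZVP this step's barrier goes from 39.9 kcal/mol to 40.9 kcal/mol: by +1.0 kcal/mol. In its class, 170 steps computed alike, the same change comes to +1.1 kcal/mol in the median and to between +0.7 kcal/mol and +1.2 kcal/mol in eight of ten: this step lies inside that span. The barrier at M06-2X/def2-TZVP with the class's median added came within 0.4 kcal/mol of the barrier at ωB97M-V/def2-TZVP in eight of ten or more of these steps: allow for as much on a next step of the class. For this step the sum is 41.0 kcal/mol and the barrier at ωB97M-V/def2-TZVP 40.9 kcal/mol: 0.1 kcal/mol apart, within the allowance; with nothing added the two barriers lie 1.0 kcal/mol apart; this step is itself among the 170 steps counted.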